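Which bonds have to be made and broken here? Read them off `CCO[C:7]#[CH:6].C[S:4][OH:5]>>CCO[C:7](=[CH2:6])[S@@:4](C)=[O:5]`: C6-H5 and C7-S4 are made, and O5-H5 is broken. As drawn, from left to right, this step is a syn addition of a sulfenic acid to an alkyne over five centres, giving the vinyl sulfoxide. What do you have on the left? One molecule is a terminal alkyne: C6 carries its own hydrogen, and C7 carries an ethoxy group through its oxygen. The other is methanesulfenic acid, where S4 holds a methyl group and O5, and O5 holds H5. And on the right? You have one molecule. H5 passes from O5 to C6, and C6 ends as a methylene end with two hydrogens. C7 carries S4 beside the ethoxy oxygen. C6-C7 is drawn triple on the left and double on the right. The sulfur-oxygen bond is drawn single on the left and double on the right, and S4, bonded to its methyl group, O5 and C7, is drawn as a stereocentre with a defined configuration. The geometries come from B3LYP-D3(BJ)/def2-SVP and stay the same at both levels; by reaction energy is meant the difference between the separate, relaxed molecules of the two sides; all energies are electronic energies in the gas phase. This step's reaction energy is -34.9 kcal/mol at B3LYP-D3(BJ)/def2-SVP and -41.8 kcal/mol at B3LYP-D3(BJ)/def2-TZVP: a shift of -6.9 kcal/mol. In this class, with 339 steps counted, the shift has its median at -6.0 kcal/mol; -6.6 kcal/mol to -4.5 kcal/mol holds eight of ten; this step, one of those counted, lies under that span. For a further step of this class, the estimate of the reaction energy at B3LYP-D3(BJ)/def2-TZVP is the value at B3LYP-D3(BJ)/def2-SVP less 6.0 kcal/mol; 1.5 kcal/mol is the margin (how far that span reaches from its median); the margin is on the shift between the two levels alone, not on how accurate either level is. Worked on this step, -34.9 kcal/mol less 6.0 kcal/mol makes -40.9 kcal/mol; the value computed at B3LYP-D3(BJ)/def2-TZVP is -41.8 kcal/mol, 0.9 kcal/mol away, inside the margin; the rule aside, 6.9 kcal/mol separates the value at B3LYP-D3(BJ)/def2-SVP from the value at B3LYP-D3(BJ)/def2-TZVP; a step beyond the span's end nearer the median can still lie inside the margin, which is the span's longer side.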